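`[H]/[N:9]=[CH:2]\[CH2:5][C:1](=O)O`

What stays fixed has to be known before anything is compared. In both reactions an imine nitrogen N9 is doubly bonded to C2, C2 carries the methylene carbon C5, and C5 is bonded to the carbonyl carbon C1. In both products C1 sits on N9. C1-N9 forms, C5-C1 breaks, and the reacting atoms form a ring of four atoms at the transition state. The hydroxy member reads `[H]/[N:9]=[CH:2]\[CH2:5][C:1](=O)O>>O=[C:1](O)[NH:9][CH:2]=[CH2:5]`, the amino member `[H]/[N:9]=[CH:2]\[CH2:5][C:1](N)=O>>N[C:1](=O)[NH:9][CH:2]=[CH2:5]`.

What is changed? Only the group on C1, a hydroxy group in one member and an amino group in the other. C1 is the atom that gains the bond to N9 and gives up the bond to C5, which puts the change directly on a reacting atom.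

What does the exchange do to the barrier? How does each of the two bonds at C1 look at the saddle point? Before any energy, the convention: the level is B3LYP-D3/TZVP in the gas phase and the energies are given in electronic energy, unless something else is named; a barrier is counted from the reactant as the data set optimised it on its own. The energies are the RGD1 data set's own, at B3LYP-D3/TZVP; the set assigned each saddle point to its reaction with a trained classifier and reports no path followed from any of them at a DFT level; bond orders and charges are ours, at B3LYP-D3(BJ)/def2-SVP on the data set's geometries. On the barriers, from the amino member to the hydroxy member the barrier in electronic energy at B3LYP-D3/TZVP in the gas phase (above the reactant as the data set optimised it on its own) goes down by 2.5 kcal/mol, from 59.3 kcal/mol to 56.8 kcal/mol.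

The new bond at C1 is the next thing to ask about. A share of change needs a definition: the bond orders are of Wiberg's kind, in the IAO basis, at B3LYP-D3(BJ)/def2-SVP on the data set's geometries. For the forming bond, the share of its change in bond order that C1-N9 has made at the transition state of the hydroxy member, 66%, is larger than that at the transition state of the amino member, 57%. For the breaking bond at the same carbon, the share of its change in bond order that C5-C1 has made at the transition state of the amino member, 50%, and that at the transition state of the hydroxy member, 51%, are about the same. Within the hydroxy member, C1-N9 is further along than C5-C1 at the transition state of the hydroxy member. As to where the saddle point stands between the two sides, the transition state is central in both members.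

Where does each step come out in energy? The computed answer is that the reaction energy in electronic energy at B3LYP-D3/TZVP in the gas phase (between the molecules of the two sides, each as the data set optimised it on its own) for the amino member, -7.0 kcal/mol, is higher than that for the hydroxy member, -9.8 kcal/mol.

Bond orders are one measure, distances another. For the breaking bond, C5-C1 at the transition state of the amino member, 2.01 Å, is longer than that bond at the transition state of the hydroxy member, 1.97 Å. For the forming bond, C1-N9 at the transition state of the amino member, 1.67 Å, is longer than that bond at the transition state of the hydroxy member, 1.56 Å. Which C1-N9 distance goes with which barrier in this pair? In this pair the lower barrier in electronic energy at B3LYP-D3/TZVP in the gas phase goes with the shorter C1-N9 distance at the transition state.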